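In the step `[BH3-:1][NH3+:6].C[C:3](C)=[N:4]c1cccc(C#N)c1>>[BH2:1][NH2:6].C[CH:3](C)[NH:4]c1cccc(C#N)c1`, which bonds are new on the product side, which are gone, and between which named atoms?

C3 of the imine carries two methyl groups, and N4 carries a benzene ring with a cyano group meta to N4; C3 and N4 are joined by a double bond. In the other reactant, B1 carries three hydrogens, H1 among them, and N6 carries three, H6 among them; B1 is drawn with a formal negative charge and N6 with a formal positive charge.

The step drawn here, read from left to right, is a transfer of two hydrogens from an amine borane to an imine.

Two molecules stand on the product side. One is the aminoborane, in which B1 is bonded to N6, with two hydrogens on each of these atoms and a formal charge on neither. The other is an amine: C3 bears the former H1 and the two methyl groups, an isopropyl group on N4, and N4 bears the former H6 and the ring with its cyano group. H1 passes from B1 to C3: B1-H1 breaks and H1-C3 forms. H6 passes from N6 to N4: H6-N6 breaks and H6-N4 forms. C3-N4 drops to a single bond.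

All energies are electronic energies in the gas phase; reaction energies are differences between the separate, relaxed molecules of the two sides; both levels are run on one set of geometries, from B3LYP-D3(BJ)/def2-SVP.

The reaction energy of this step is -30.4 kcal/mol at M06-2X/def2-TZVP, -28.8 kcal/mol at ωB97M-V/def2-TZVP: the reaction energy shifts by +1.6 kcal/mol.

Over 127 counted steps of this class, the shift has a median of +1.2 kcal/mol, eight of ten from +0.8 kcal/mol to +1.6 kcal/mol; among those counted, this step lies at the upper end of that span.

For a further step of this class, the estimate of the reaction energy at ωB97M-V/def2-TZVP is the value at M06-2X/def2-TZVP plus 1.2 kcal/mol, allowing 0.4 kcal/mol, as far as that span reaches from the median; the margin is on the shift between the two levels alone, not on how accurate either level is.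

Applied to this step, the rule turns -30.4 kcal/mol into -29.2 kcal/mol (plus 1.2 kcal/mol); the value computed at ωB97M-V/def2-TZVP is -28.8 kcal/mol, 0.4 kcal/mol away, inside the margin.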